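Which bonds change in the step `c1ccc(cc1)C(N1CCN(CCCN(C)c2c(OC[CH:8]=[CH2:9])[c:7]cc(C)c2)CC1)c1ccccc1>>[CH:8]1[CH2:9][c:7]2c(c(cc(c2)C)N(C)CCCN2CCN(CC2)C(c2ccccc2)c2ccccc2)OC1`, and how high is its barrier?

C7 is a carbon of the benzene ring that carries no hydrogen and bears the unpaired electron as drawn. Its ring neighbours are a carbon with a hydrogen and the carbon that bears the oxygen of the allyl group. Next to that oxygen-bearing carbon sits a nitrogen with a methyl group and a three-carbon chain, and this chain runs to a piperazine ring capped by a diphenylmethyl group. A further methyl group stands on the ring carbon beyond the hydrogen-bearing neighbour of C7. On the allyl group, C8 carries one hydrogen and is joined to the methylene group on oxygen, while C9 is the terminal methylene group. C9-C7 forms, and C9-C8 falls to a single bond. In the product, the unpaired electron sits on C8. In kind, the step is a six-membered ring closure by an aryl radical on an allyl group.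

How far apart are C9 and C7 in the transition state, and what is the length of C9-C8 there? The optimised structure shows C9-C7 measuring 2.31 Å at the saddle, with C9-C8 at 1.35 Å in the transition state. Beside these stands the allyl group's C9-C8 measuring 1.32 Å at the reactant end. The new ring has C9-C7 at 1.51 Å at the path's product end, with C9-C8 of length 1.49 Å in the path's last minimum.

How high does the barrier lie, and where does the step finish? For the energies, barriers count from the path's first minimum, in gas-phase free energy (298 K and 1 atm, low modes after Grimme). The source of both energies and geometries is OrbMol v2, a neural network potential. The calculation arrives at a barrier that comes to 9.1 kcal/mol. For the step as a whole, it gives a reaction energy that comes to -35.7 kcal/mol between the minima at either end. A single initial conformer lies behind the barrier. The potential was fitted to ωB97M-V/def2-TZVPD.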